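In `C1CC([C:8]([CH:10]=[C:1]=[O:7])=[O:3])C1.C[C:2]#[CH:6]>>C[c:2]1[c:1](=[O:7])[cH:10][c:8](C2CCC2)[o:3][cH:6]1`, the carbonyl carbon C8 carries O3 and a four-membered carbon ring, and its other neighbour C10, which bears one hydrogen, is joined to the ketene carbon C1 with its oxygen O7. On the alkyne, C2 bears the methyl group and C6 bears a hydrogen. As drawn, from left to right, this step is a [4+2] cycloaddition of an alpha-oxoketene with an alkyne to a 4H-pyran-4-one. The new bonds are O3-C6 and C1-C2: the ketone oxygen takes the hydrogen-bearing alkyne carbon, and the ketene carbon takes the methyl-bearing one. The product `Cc1coc(C2CCC2)cc1=O` is a six-membered ring with one ring oxygen, and it keeps the four-membered ring and the methyl group as substituents. How high is the saddle point between these two ends? Is that height a single number, or does it move with the kind of energy and with the level of theory? What follows is electronic energy at ωB97M-V/def2-TZVP on geometries from B3LYP-D3(BJ)/def2-SVP in the gas phase wherever nothing else is named, with each barrier counted from the separated molecules. The calculation gives the step a barrier of 24.4 kcal/mol in electronic energy above the separated molecules at ωB97M-V/def2-TZVP//B3LYP-D3(BJ)/def2-SVP in the gas phase. Zero-point energy brings a barrier of 25.9 kcal/mol in electronic energy with zero-point energy above the separated molecules at ωB97M-V/def2-TZVP//B3LYP-D3(BJ)/def2-SVP in the gas phase. Enthalpy brings a barrier of 25.3 kcal/mol in enthalpy above the separated molecules at ωB97M-V/def2-TZVP//B3LYP-D3(BJ)/def2-SVP in the gas phase. For free energy, the step has a barrier of 36.9 kcal/mol in free energy (harmonic, 1 atm) above the separated molecules at ωB97M-V/def2-TZVP//B3LYP-D3(BJ)/def2-SVP in the gas phase. The treatment of the low modes brings a barrier of 37.6 kcal/mol in free energy (low modes after Grimme, 1 atm) above the separated molecules at ωB97M-V/def2-TZVP//B3LYP-D3(BJ)/def2-SVP in the gas phase. The standard state names the reference pressure or concentration to which a free energy refers, and for dissolved molecules that reference is a concentration. On the molar scale, the harmonic treatment gives a barrier of 35.0 kcal/mol in free energy (harmonic, 1 M) above the separated molecules at ωB97M-V/def2-TZVP//B3LYP-D3(BJ)/def2-SVP in the gas phase. The low-mode treatment on that scale gives a barrier of 35.7 kcal/mol in free energy (low modes after Grimme, 1 M) above the separated molecules at ωB97M-V/def2-TZVP//B3LYP-D3(BJ)/def2-SVP in the gas phase. What happens when the geometries stay and the level of theory changes? The barrier in electronic energy above the separated molecules in the gas phase, always with the saddle point and the minima on both sides as optimised at B3LYP-D3(BJ)/def2-SVP, comes to 16.2 kcal/mol at B3LYP-D3(BJ)/def2-SVP, 21.3 kcal/mol at M06-2X/6-31G(d), 15.9 kcal/mol at PBE0-D3(BJ)/def2-SVP, 21.4 kcal/mol at ωB97X-D/def2-SVP and 24.4 kcal/mol at ωB97M-V/def2-TZVP. Against the level of the geometry, going from B3LYP-D3(BJ)/def2-SVP to M06-2X/6-31G(d)//B3LYP-D3(BJ)/def2-SVP, in electronic energy in the gas phase, raises the barrier, counted from the separated molecules, by 5.1 kcal/mol. In the same comparison, going from B3LYP-D3(BJ)/def2-SVP to ωB97X-D/def2-SVP//B3LYP-D3(BJ)/def2-SVP, in electronic energy in the gas phase, raises the barrier, counted from the separated molecules, by 5.2 kcal/mol. The third comparison is this one: going from B3LYP-D3(BJ)/def2-SVP to PBE0-D3(BJ)/def2-SVP//B3LYP-D3(BJ)/def2-SVP, in electronic energy in the gas phase, moves the barrier, counted from the separated molecules, by 0.3 kcal/mol, which counts as about the same. Where does the step lead? The path has a reaction energy of -57.6 kcal/mol in electronic energy between the minima at the two ends of the path at B3LYP-D3(BJ)/def2-SVP in the gas phase. It also has a reaction energy of -52.7 kcal/mol in electronic energy between the minima at the two ends of the path at ωB97M-V/def2-TZVP//B3LYP-D3(BJ)/def2-SVP in the gas phase.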